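`Cc1ccc2c(c1)C(=O)N([C@H](C[C:5](=O)[O-:3])c1cccs1)C2=O.[CH3:2][Br:1]`

What sits at the reacting atoms? C2 carries three hydrogens and Br1 and nothing else. O3 is one of the two oxygens of the carboxylate on C5, and C5 is joined through a methylene group to a stereocentre that bears the imide nitrogen and a thiophene ring. The anion is the substrate, and its partner is the bromomethane. The reaction as drawn is `Cc1ccc2c(c1)C(=O)N([C@H](C[C:5](=O)[O-:3])c1cccs1)C2=O.[CH3:2][Br:1]>>Cc1ccc2c(c1)C(=O)N([C@H](C[C:5](=O)[O:3][CH3:2])c1cccs1)C2=O.[Br-:1]`. As drawn, from left to right, this step is a displacement of halide from an alkyl halide by a carboxylate. Which bonds have to change? O3-C2 forms and C2-Br1 breaks.

What can be expected before any number is in hand? The forecaster reasoned that a neutral ester and a bromide ion should lie well below the reactants, and it inferred an early transition state. The forecaster thought that a delocalised carboxylate would be only a moderately strong nucleophile, and that the nearby imide would weaken it slightly. The forecaster reasoned that reaching the transition state would give up part of the attraction between the partners and would stretch the carbon-bromine bond. It expected the exothermic step to have its barrier lowered. The forecaster expected an early geometry to show C2-Br1 stretched beyond its normal length, and it expected O3-C2 to be long beyond a normal ester single bond.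

How long are the two bonds at the saddle point? The optimised structure has O3-C2 at 2.04 Å and C2-Br1 at 2.37 Å at the transition state. On the forming bond: the forecast of 2.02 Å for O3-C2 was 0.02 Å too short, which counts as a hit. The forecast of 2.27 Å for C2-Br1 was 0.10 Å too short, which counts as a hit. Two reference lengths belong beside these: a C2-Br1 distance of 1.97 Å at the reactant end of the path and an O3-C2 distance of 1.45 Å at the product end of the path. What angle do the three reacting atoms make? The saddle point shows an angle O3-C2-Br1 of 173° at the transition state.

How much bonding do those distances carry? Charges are GFN2-xTB charges and bond orders are Wiberg bond orders from GFN2-xTB, on the potential's geometries. The calculation finds an O3-C2 bond order of 0.31 at the transition state and a C2-Br1 bond order of 0.59. On the carboxylate side, the same structure has a C5-O3 bond order of 1.38.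

How high is the barrier, then? Energies are given in electronic energy from OrbMol v2 in the gas phase and a barrier is counted from the complex of the two partners, unless something else is named. The numbers come from OrbMol v2, a neural network potential that learned from ωB97M-V/def2-TZVPD calculations; only one starting conformer was followed. For this step the calculation arrives at a barrier of 12.0 kcal/mol. The blind forecast of 13.0 kcal/mol for the barrier was 1.0 kcal/mol too high, which counts as a hit.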